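A: The forecaster could see the two drawn ends, `C[C@H]1[C@@H:6](C#N)[N:3]1[CH3:8]` on one side, `[CH2-][N+]1=C(C#N)[C@@H]1C` and `[H][H]` on the other, along with the list of bonds that change. It saw no number from the calculation.

B: What do the drawings alone say?

A: A three-membered ring holds N3 and C6. N3 carries the methyl carbon C8, and C6 carries the cyano group. C8-H8 breaks, C6-H6 breaks, and H6-H8 forms. The product is drawn with a negative charge on C8 and a positive charge on N3. The atoms H8, C8, N3, C6 and H6 make up a ring of five at the transition state.

B: How did the forecaster reason toward a barrier?

A: The forecaster reasoned that two bonds from carbon to hydrogen would be given up while only one bond between the hydrogens would be won back. It thought that separating charge without any surrounding medium should add to the cost. With no catalyst at hand, the forecaster expected a very costly climb.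

B: And the position of the saddle point?

A: The forecaster judged that the product would lie very high in energy, so it expected a transition state close to the product in character, a late one.

B: Which of the two breaking bonds did it expect to be stretched further?

A: The forecaster pictured H6 leaving like a hydride and H8 leaving like a proton. It reasoned that the cyano group should make the hydride departure the harder of the two. It therefore guessed that C6-H6 would be the longer bond at the saddle point and C8-H8 the shorter one.

B: Then the geometry. Where do the bonds begin?

A: The calculation gives C8-H8 at 1.11 Å at the reactant end of the path and C6-H6 at 1.10 Å. At the saddle point it finds H6-H8 at 0.90 Å and C8-H8 at 1.85 Å and C6-H6 at 1.71 Å at the transition state.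

B: How do the two compare there?

A: By the calculation, C6-H6 at the transition state, 1.71 Å, is shorter than C8-H8, 1.85 Å. The forecaster's guess that C6-H6 would be the longer of the two does not hold.

B: Lengths are one gauge. What of the bonding itself?

A: A convention beforehand: by bond order is meant the Wiberg bond order in the IAO basis, by charge the IAO charge, at B3LYP-D3(BJ)/def2-SVP. On that footing the calculation finds that the bond order of C8-H8 at the transition state, 0.25, and that of C6-H6, 0.26, are about the same. Over the whole set, the three forming and breaking bonds have made 71% of their change in bond order on average at the transition state.

B: Does the path show any pause?

A: According to the calculation, the path runs in one stage.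

B: Now the energy. On what terms?

A: The convention is this: unless something else is named, an energy here is an electronic energy at M06-2X/def2-TZVP on geometries from B3LYP-D3(BJ)/def2-SVP in the gas phase, and a barrier is counted from the minimum at the reactant end of the path. The calculation gives a barrier of 87.6 kcal/mol in electronic energy above the minimum at the reactant end of the path at M06-2X/def2-TZVP//B3LYP-D3(BJ)/def2-SVP in the gas phase.

B: And the far end of the path?

A: There the calculation gives a reaction energy of 69.9 kcal/mol in electronic energy between the minima at the two ends of the path at M06-2X/def2-TZVP//B3LYP-D3(BJ)/def2-SVP in the gas phase.

B: Take the guesses one at a time. The height?

A: On the height, the blind forecast of 98.0 kcal/mol for the barrier in electronic energy above the minimum at the reactant end of the path at M06-2X/def2-TZVP//B3LYP-D3(BJ)/def2-SVP in the gas phase came out 10.4 kcal/mol too high.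

B: The character of the saddle point?

A: On that item, the blind forecast that the transition state would be late holds: the saddle point is late.

B: The bond at the methyl carbon?

A: For that length, the blind forecast of 1.45 Å for C8-H8 at the transition state came out 0.40 Å too short.

B: And the bond at the ring carbon?

A: For that one, the forecast of 1.58 Å for C6-H6 came out 0.13 Å too short, which counts as a hit.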